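The bonds that have to be made and broken can be read straight off the drawn reaction: `[CH2:9]=[N+:6]=[N-:2].C/[N:1]=[CH:8]/CC(F)(F)F>>C[N:1]1[N:2]=[N:6][CH2:9][C@@H:8]1CC(F)(F)F`. As drawn, from left to right, this step is a 1,3-dipolar cycloaddition of a diazo compound to an imine.

Two new bonds have to be made, C9-C8 and N2-N1, and no bond breaks outright. What gives way is double-bond character: C9-N6 drops to a single bond, and C8-N1 drops to a single bond.

The left-hand molecule is a chain of three atoms: C9, N6 and N2. C9 is a methylene end, with two hydrogens and a double bond to N6. N6 is the middle atom and carries a formal positive charge. It is double bonded to N2, the terminal nitrogen, which carries a formal negative charge and has no other substituent. The molecule is neutral overall, with its two formal charges on neighbouring nitrogens.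

The right-hand molecule is the imine. N1 bears a methyl group and a double bond to C8. C8 bears one hydrogen and a side chain: a methylene group carrying a trifluoromethyl group. Neither the methyl group on N1 nor the side chain on C8 has a bond that changes in this step.

The two ends of the three-atom chain pair up with the two ends of the imine double bond: C9 bonds to C8, carbon to carbon, and N2 bonds to N1, nitrogen to nitrogen.

New in the product is a five-membered ring of N1, N2, N6, C9 and C8, drawn with no formal charges. Its one double bond joins N2 and N6, N1 keeps its methyl group, and C8 is now a stereocentre that carries its hydrogen and the side chain.

In this class two molecules meet at the saddle point; level, geometries and harmonic frequencies: B3LYP-D3(BJ)/def2-SVP; ideal gases, 298.15 K, 1 atm each; barriers count from the separated molecules. From electronic to Gibbs free energy a barrier adds three changes: zero-point energy, thermal enthalpy, and entropy times minus the temperature. 16.5 kcal/mol in electronic energy, 30.1 kcal/mol in free energy: a correction of +13.6 kcal/mol. The entropy term alone comes to +12.5 kcal/mol: at the saddle point two molecules move as one unit, and free motion has turned into vibration. Over 54 counted reactions of the class: a median of +14.7 kcal/mol, +13.8 kcal/mol to +15.8 kcal/mol for four in five; here it lies under that range. What to try on a further reaction of the class: add 14.7 kcal/mol, allow a margin of 1.1 kcal/mol; at least four cases in five stayed inside that. This reaction's own sum, 31.2 kcal/mol, misses the computed 30.1 kcal/mol by 1.1 kcal/mol: inside the margin; the margin is the longer of that range's two sides from the median, so a reaction beyond the end nearer the median can still lie inside it.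

How often such an estimate holds was counted on some computed cases of the class; for further cases it may hold less often.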